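The forecaster thought of charge on seeing the structures.

`C1[C@@H]2C[C@H](C1)[C@@H](NC([C@H]1N(S(=O)(=O)c3cc(Cl)cc(Cl)c3)CCC1)=O)[C@H]2[C@@]([O-:8])(OCC(F)(F)F)[NH+:6]1CCCC1.c1ccc[c:2](=[O:7])[nH:3]1>>[OH:8][C@]([N:6]1CCCC1)([C@H]1[C@@H]2CC[C@@H](C2)[C@H]1NC([C@H]1N(CCC1)S(c1cc(cc(Cl)c1)Cl)(=O)=O)=O)OCC(F)(F)F.c1cc[n:3][c:2]([OH:7])c1`

The drawing shows a proton relay via 2-pyridone which converts a zwitterionic tetrahedral adduct into the neutral form.

I read the drawing piece by piece. The substrate has one carbon that carries O8 with a negative charge, N6 with a positive charge and a trifluoroethoxy group. N6 also bears H6 and sits in a five-membered ring. The pyridone has a six-membered ring, with H3 on N3 and O7 on C2. Two bonds form: O8-H3 and H6-O7. Two bonds break: N6-H6 and N3-H3. In the product, O8 bears the former H3 and O7 bears the former H6. Both charges are gone.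

The forecaster judged the adduct very high in energy in the gas phase. It reasoned that a negative oxygen and a positive nitrogen on one carbon would have nothing there to stabilise them. The forecaster thought the trifluoroethoxy group would temper O8 somewhat. It argued that O8 would remain a strong base and N6-H6 a strong acid. It expected neutralising the charges to be strongly downhill, even after the cost of the tautomer change. It expected a cyclic arrangement of the partners with little reorganisation. The forecaster reasoned that such a driving force should keep the barrier down.

The forecaster reasoned that the alkoxide at O8 would be the most powerful driver of the change. It expected N3-H3 to be considerably stretched at the saddle point. It pictured H3 slightly nearer N3 than O8 there.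

Now the calculation.

The neural network potential OrbMol v2 yielded energies and coordinates.

Counting starts at the minimum at the start of the path, in gas-phase electronic energy; in that minimum the molecules form a single complex.

How high is the climb? The climb comes out as a barrier of 4.8 kcal/mol. The blind forecast of 2.5 kcal/mol for the barrier ended up 2.3 kcal/mol too low. A single arrangement and conformer of the partners was followed, and a lower one may exist.

The balance of the step stands at a -0.3 kcal/mol reaction energy from the first minimum to the last, where the products stay together as one complex. At this level, and from complex to complex, the step is less downhill than the forecaster expected.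

Now H6 and its two bonds. The reactant has N6-H6 of length 1.04 Å at the reactant end of the path. The transition state has N6-H6 measuring 1.09 Å at the saddle point and H6-O7 measuring 1.49 Å at the saddle. Next comes H6-O7 measuring 1.01 Å at the path's product end.

I want bond orders now. GFN2-xTB provided the Wiberg bond orders. The two bonds to H6 show an N6-H6 bond order of 0.70 at the saddle point and an H6-O7 bond order of 0.19. The two bonds to H3 show an N3-H3 bond order of 0.38 and an O8-H3 bond order of 0.49. The carbon-oxygen bond of the pyridone shows an O7-C2 bond order of 1.39.

Now H3 and its two bonds. The reactant has N3-H3 of length 1.05 Å in the path's first minimum. The transition state has an N3-H3 separation of 1.34 Å at the saddle. The forecast of 1.22 Å for N3-H3 turned out 0.12 Å too short.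

O8-H3 remains. The product has an O8-H3 length of 0.99 Å at the end of the path. The saddle point shows an O8-H3 length of 1.17 Å at the transition state. The forecast of 1.30 Å for O8-H3 proved 0.13 Å too long. The potential approximates ωB97M-V with def2-TZVPD. The energy of the saddle point was lowered by three tenths of a kcal/mol, a correction fitted to DFT on like steps. Electronic energies contain no zero-point energy, and a hydrogen moves in this step. Not drawn is a hydrogen bond at all three points, from a hydrogen on nitrogen of the substrate to O8.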